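Trimethylsilyl member: `C[Si](C)(C)[C@H:2]1[CH:3]=[CH:6][O:7]1>>C[Si](C)(C)/[CH:2]=[CH:3]\[CH:6]=[O:7]`. Fluoro member: `F[C@H:2]1[CH:3]=[CH:6][O:7]1>>F/[CH:2]=[CH:3]\[CH:6]=[O:7]`. Taken from left to right as drawn, the one reaction is a four-electron ring opening of a 2H-oxete and so is the other.

Both members share one reacting skeleton of four atoms: C2, C3, C6 and O7. On the left-hand side of each reaction these atoms form a four-membered ring, with C3 and C6 joined by a double bond and O7 joined to both C2 and C6. On the right-hand side they form an open chain in the order C2, C3, C6, O7. The O7-C2 bond breaks. C3-C2 rises to a double bond, O7-C6 rises to a double bond, and C6-C3 drops to a single bond. The one changed group is the substituent on C2: a trimethylsilyl group, bound through its silicon, in the trimethylsilyl member, and a fluoro group in the fluoro member. On both sides of each reaction this group sits on C2, an atom whose bonds change; on the right-hand side, C2 is the chain end remote from O7.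

The same structures, those optimised at B3LYP-D3(BJ)/def2-SVP, are used at both levels; reaction energies are ranked with their signs, the more negative being the lower, and not ranked at 1.0 kcal/mol or less apart; the reaction energies compared are electronic ones, for the gas phase; right-hand side less left-hand side, taken between the reactant and the product, each at its lowest located minimum: that is either member's reaction energy. For the reaction energy at B3LYP/def2-SVP the calculation returns -29.3 kcal/mol for the trimethylsilyl member and -26.1 kcal/mol for the fluoro member; the difference comes to 3.2 kcal/mol, and the lower value belongs to the trimethylsilyl member. The trimethylsilyl member's reaction energy at B3LYP-D3(BJ)/def2-SVP amounts to -30.0 kcal/mol, the fluoro member's to -26.4 kcal/mol, so that the trimethylsilyl member lies 3.6 kcal/mol lower. The difference, the fluoro member's reaction energy less the trimethylsilyl member's, is what a formal exchange would cost or give: the fluoro member's reaction forwards together with the trimethylsilyl member's backwards. The trimethylsilyl member's reaction energy shifts by -0.7 kcal/mol between B3LYP/def2-SVP and B3LYP-D3(BJ)/def2-SVP; the fluoro member's shifts by -0.3 kcal/mol; the difference between the two changes by 0.4 kcal/mol, from +3.2 kcal/mol to +3.6 kcal/mol. Within the class (368 counted pairs from 264 reactions), a reaction energy shifts by 0.6 kcal/mol in the median, a difference by 0.3 kcal/mol (sizes only); eight in ten differences change by 0.6 kcal/mol at most; a lower member is named at B3LYP/def2-SVP in 310 pairs; at B3LYP-D3(BJ)/def2-SVP that member stays lower in 297, gives way in none, and the call is too close in 13; that count includes this pair. For a pair of the class that was not counted, estimate the difference at B3LYP-D3(BJ)/def2-SVP by the one at B3LYP/def2-SVP; eight times out of ten the two lie within 0.6 kcal/mol; the lower member stays the lower in 297 of 310 pairs that can be ranked; single reaction energies are shifted at least twice as much, 0.6 kcal/mol against 0.3 kcal/mol in the median; what is measured is the change of level, not the error of either level. This pair's own difference changes by 0.4 kcal/mol between the two settings, within the rule's 0.6 kcal/mol; at B3LYP/def2-SVP as at B3LYP-D3(BJ)/def2-SVP, the lower reaction energy belongs to the trimethylsilyl member.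

How often such an estimate holds was counted on some computed cases of the class; for further cases it may hold less often.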